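In `C[C:3](C)=[C:6](N)N[CH:2]=[O:8]` the alkene carbon C3 carries two methyl groups, and its partner C6 carries an amino group and the nitrogen of a formamide unit. That same nitrogen is bonded to C2, the formyl carbon, which is doubly bonded to O8. C6 and C2 are therefore separated by a single atom, while C3 and O8 stand at the outer ends of the chain. In the product `C[C:3]1(C)[O:8][CH:2]2N[C:6]21N` two new bonds appear. C6-C2 forms and closes a three-membered ring with the linking nitrogen. C3-O8 forms and closes a four-membered ring that contains oxygen. C6-C3 drops to a single bond, and C2-O8 drops to a single bond. The four reacting atoms make up a ring of four atoms at the transition state.

From the structures alone, the forecaster reasoned that the pairing imposed by the tether would be the electronically mismatched one. It reasoned that the linking nitrogen would hold C6 and C2 close, so that the carbon-carbon bond should be made ahead of the carbon-oxygen bond. The forecaster pictured negative charge on O8 and positive charge on C3 at that point, with the oxygen expected to swing onto C3 only afterwards. A path in two stages behind one transition state was therefore expected. The forecaster argued that two small rings and the lost conjugation of amide and enamine should place the product above the reactant, and that the transition state should accordingly be late. On the same grounds the forecaster expected a large barrier.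

Two conventions are needed for what follows: unless something else is named, an energy here is an electronic energy at B3LYP-D3(BJ)/def2-SVP in the gas phase, and a barrier is counted from the minimum at the reactant end of the path. In addition, bond orders are Wiberg bond orders in the IAO basis.

The place to look near the reactant end is the gap between the two pairs of atoms that are to be joined. The calculation finds that at 3% of the stretch of the path in which the bonds change the electronic energy at B3LYP-D3(BJ)/def2-SVP in the gas phase is 54.5 kcal/mol above the minimum at the reactant end of the path, with C6-C2 at 2.05 Å (bond order 0.10), C3-O8 at 2.61 Å (0.03). What to look at next is the top of the profile, and how the same two contacts stand there. The calculation finds that at 56% of that stretch the energy is 91.8 kcal/mol, with C6-C2 at 1.61 Å (bond order 0.66), C3-O8 at 2.19 Å (0.29). This is the saddle point itself, and the climb comes out as a 91.8 kcal/mol barrier in electronic energy above the minimum at the reactant end of the path at B3LYP-D3(BJ)/def2-SVP in the gas phase. Single-point refinement on the same geometries gives an 87.2 kcal/mol barrier in electronic energy above the minimum at the reactant end of the path at ωB97M-V/def2-TZVP//B3LYP-D3(BJ)/def2-SVP in the gas phase. Regarding the height, the blind forecast of 47.0 kcal/mol for the barrier in electronic energy above the minimum at the reactant end of the path at B3LYP-D3(BJ)/def2-SVP in the gas phase came out 44.8 kcal/mol too low.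

Where does the transition state lie along the bond changes? On this question, the blind forecast that the transition state would be late does not hold: judged by how far the bond changes have come, the transition state is central. How the two new bonds stand relative to each other at the saddle point has its own statement from the calculation: at the transition state, C6-C2 is further along than C3-O8. For the sequence over the whole path, the blind forecast that C6-C2 would change before C3-O8 along the path has the numbers leaning for it: they put C6-C2 ahead, though not by enough on every measure for a firm call. As for the form of the path, the forecast that the path would run in two stages does not hold: the path has a single stage.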